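`C[CH:4](C)[C:7](=O)[NH:6][CH3:9]`

Let us take this step apart, and you can follow it atom by atom. Three bonds carry the event: C9-H9 breaks, C4-H4 breaks, and H9-H4 forms. The starting molecule is `C[CH:4](C)[C:7](=O)[NH:6][CH3:9]`, an amide whose nitrogen N6 bears a methyl group, C9, and whose carbonyl carbon C7 bears the carbon C4 with its two methyl groups and the hydrogen H4. Where do the two hydrogens come from? H9 leaves the methyl carbon C9, H4 leaves C4, and the two join to give `[H][H]`. What remains is `C[C:4](C)=[C:7]([O-])[NH:6][CH2+:9]`, drawn with a positive charge on C9 and a negative charge on the oxygen, and in that drawing C7-C4 rises to a double bond while the bond from C7 to the oxygen drops to a single bond.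

How do two hydrogens on opposite sides of the amide group meet? Count along the chain: H9, C9, N6, C7, C4, H4. At the saddle point these reacting atoms form a ring of six atoms. The saddle point and the minima on both sides of it were optimised at B3LYP-D3(BJ)/def2-SVP in the gas phase, and every other level you will hear about is a single point on those structures.

Now the open questions. How high is the barrier at the geometry's own level? What do the other two levels make of the same saddle point? And what does the step cost from end to end?

You need a convention before any energy: unless something else is named, an energy here is an electronic energy at B3LYP-D3(BJ)/def2-SVP in the gas phase, and a barrier is counted from the minimum at the reactant end of the path. With that settled, the barrier in electronic energy above the minimum at the reactant end of the path in the gas phase, always with the saddle point and the minima on both sides as optimised at B3LYP-D3(BJ)/def2-SVP, comes to 90.9 kcal/mol at B3LYP-D3(BJ)/def2-SVP, 93.9 kcal/mol at B3LYP/def2-SVP and 99.0 kcal/mol at M06-2X/def2-TZVP.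

The reaction energies get a paragraph of their own. At the geometry's own level the step has a reaction energy in electronic energy between the minima at the two ends of the path at B3LYP-D3(BJ)/def2-SVP in the gas phase that comes to 73.5 kcal/mol. Next to it stands a reaction energy in electronic energy between the minima at the two ends of the path at B3LYP/def2-SVP//B3LYP-D3(BJ)/def2-SVP in the gas phase that comes to 73.6 kcal/mol. The third level yields a reaction energy in electronic energy between the minima at the two ends of the path at M06-2X/def2-TZVP//B3LYP-D3(BJ)/def2-SVP in the gas phase that comes to 76.3 kcal/mol.

Now the shifts in the barrier, in the same order of levels. For the dispersion-free single point, set against B3LYP-D3(BJ)/def2-SVP, B3LYP/def2-SVP//B3LYP-D3(BJ)/def2-SVP raises the barrier, counted from the minimum at the reactant end of the path, by 3.0 kcal/mol, both in electronic energy in the gas phase. And for the remaining level, set against B3LYP-D3(BJ)/def2-SVP, M06-2X/def2-TZVP//B3LYP-D3(BJ)/def2-SVP raises the barrier, counted from the minimum at the reactant end of the path, by 8.1 kcal/mol, both in electronic energy in the gas phase.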